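The step drawn as `C=[C:3]([NH+:4]1CCC1)[O-:1].[OH2:7]>>C=[C:3]([N:4]1CCC1)[OH:1].[OH2:7]` requires that H4-N4 and O7-H7 break and that H4-O7 and O1-H7 form. As drawn, from left to right, this step is a proton transfer step of an addition of a nitrogen nucleophile to a heterocumulene (the proton moves in the zwitterion over one relay molecule). Partner A is `C=[C:3]([O-:1])[NH+:4]1CCC1`, which bears O1, C3, N4 and H4, and partner B is `[OH2:7]`, which bears H7 and O7.

Partner A carries a four-membered ring. N4 belongs to that ring and bears H4 and a formal positive charge, O1 bears a formal negative charge, and C3 joins the two and carries a methylene end. In partner B, O7 holds H7 and one further hydrogen, which stays on O7 throughout. So H7 passes from O7 to O1, and H4 passes from N4 to O7. The drawing shows where each hydrogen goes and leaves several matters open. How far has each transfer come at the transition state, which partner gives up charge on the way, what does it cost to bend each partner into shape, and how high is the barrier?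

Take the geometry to begin with. The optimised structure has lengths of 1.40 Å for H4-O7 and 1.08 Å for O1-H7 and 1.15 Å for H4-N4 and 1.40 Å for O7-H7 at the transition state. At the two ends of the path, the breaking bonds start from an H4-N4 distance of 1.04 Å at the reactant end of the path and an O7-H7 distance of 1.00 Å, and the forming bonds arrive at an H4-O7 distance of 0.98 Å at the product end of the path and an O1-H7 distance of 0.98 Å.

How far has each bond travelled in electronic terms? For this question, charges are IAO charges and bond orders are Wiberg bond orders in the IAO basis, at B3LYP-D3(BJ)/ma-def2-SVP (with p functions on hydrogen). Among the forming bonds, at the transition state, O1-H7 is further along than H4-O7; among the breaking bonds, at the transition state, O7-H7 is further along than H4-N4. Counted in bond order, O1-H7 has covered 68% of the way to its product bond order at the transition state, and H4-O7 has covered 32% of the way to its product bond order. On the breaking side, O7-H7 has covered 66% of the way to its product bond order, and H4-N4 has covered 30% of the way to its product bond order. Over the whole set, the four forming and breaking bonds have made 49% of their change in bond order on average. This is a central transition state.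

Which partner gives electrons? Partner A has given up 0.19 e of charge at the transition state, and partner B has taken up 0.19 e of charge at the transition state. The oxygen atoms can be read one at a time. Partner A shows a charge of -0.65 e on O1 at the reactant end of the path, set beside a charge of -0.55 e on O1 at the transition state. Partner B shows a charge of -0.77 e on O7 at the reactant end of the path, set beside a charge of -0.86 e on O7 at the transition state.

The energies come next. The level is ωB97M-V/def2-TZVP//B3LYP-D3(BJ)/ma-def2-SVP (with p functions on hydrogen) in a conductor-like polarizable continuum model of water, the energies are given in free energy (low modes after Grimme, 1 atm) and a barrier is counted from the separated molecules, unless something else is named; the geometries were optimised in that medium too. What, then, does it cost in electronic energy to bring each partner to its shape at the transition state? Here the electronic distortion energy of partner A at B3LYP-D3(BJ)/ma-def2-SVP (with p functions on hydrogen) in a conductor-like polarizable continuum model of water, 12.3 kcal/mol, is smaller than that of partner B, 48.6 kcal/mol. Opposite these costs stands an electronic interaction energy of -57.7 kcal/mol between the two distorted partners at the transition state at B3LYP-D3(BJ)/ma-def2-SVP (with p functions on hydrogen) in a conductor-like polarizable continuum model of water.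

How high is the barrier? The calculation gives a barrier that comes to 14.3 kcal/mol in free energy (low modes after Grimme, 1 atm) above the separated molecules at ωB97M-V/def2-TZVP//B3LYP-D3(BJ)/ma-def2-SVP (with p functions on hydrogen) in a conductor-like polarizable continuum model of water. And where does the step end? In the computed profile, it ends with a reaction energy that comes to -6.2 kcal/mol in free energy (low modes after Grimme, 1 atm) between the separate, relaxed molecules of the two sides at ωB97M-V/def2-TZVP//B3LYP-D3(BJ)/ma-def2-SVP (with p functions on hydrogen) in a conductor-like polarizable continuum model of water.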